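A: Take this step: `COc1ccc(-c2ccc3c(n2)CC(C)(C)C[C:7]3=[O:1])cc1.[IrH+:5]<-1<-2<-3<-45(<-[c-]6([c]4(C)[c]1(C)[c]3(C)[c]26C)C)<-[NH2:6]CC[N:4]5S(=O)(=O)C>>COc1ccc(-c2ccc3c(n2)CC(C)(C)C[C@@H:7]3[OH:1])cc1.[Ir+:5]1<-2<-3<-4<-5(<-[c]6([c]5([c]2(C)[c-]3([c]46C)C)C)C)[N:4](S(=O)(C)=O)CC[NH:6]1`. Which bonds change?

B: In the drawing C7-H5 and O1-H6 form while Ir5-H5 and N6-H6 break.

A: How do I read the drawing?

B: An arrow in the drawing shows a ligand atom that lends electrons to the metal, and arrows from neighbouring carbons stand together for one side-on hold.

A: What sits on the metal?

B: The ligands on Ir5 at the start include pentamethylcyclopentadienyl and a mesylated ethylenediamine, with H5 bonded to Ir5 and H6 bonded to N6. The whole is neutral, as the charges drawn on the metal and on its ring cancel. The two molecules form one complex at the start and at the end.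

A: What kind of step is this?

B: In kind, the step is a transfer of two hydrogens, one from iridium and one from nitrogen, to a carbonyl group.

A: And the method?

B: The origin of both energies and geometries is OrbMol v2, a neural network potential.

A: Tell me about the forecast.

B: The forecaster had the drawing, the kind of step, the method and a note on the starting form, but no number. The forecaster saw a saturated metal hydride with an electron-rich ring ligand, a weakly donating sulfonamide nitrogen N4, and a mesyl group that left the neighbouring amine N6 fairly acidic. It pictured a pre-organised start with N6-H6 hydrogen-bonded to O1, then an outer-sphere, concerted but asynchronous step in which H5 reached C7 first while H6 lagged as a proton and O1 gathered negative charge. The carbonyl struck it as fairly electrophilic, drained by the fused nitrogen-containing aromatic ring yet steadied by conjugation with the anisyl-bearing ring, with the methoxy group acting only weakly from afar and the gem-dimethyl group adding little hindrance. A stabilising contact between the methyl-bearing ring ligand and the aromatic ring seemed to favour this arrangement, and a start that was already a pre-organised minimum pointed to a modest barrier. Reducing the carbonyl released energy, it reasoned, but losing the iridium-hydride and nitrogen-hydrogen bonds and forming an unsaturated amido metal repaid most of that, while nitrogen-to-metal donation from N6 and a hydrogen bond from the new alcohol to the amido nitrogen eased the cost, leaving a nearly balanced, slightly uphill step. At the transition state it pictured the hydride well advanced but not fully transferred, with Ir5-H5 stretched.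

A: What did the calculation find for the geometry?

B: Ir5-H5 is 1.59 Å in the first minimum and 1.86 Å at the saddle. N6-H6 is 1.02 Å in the first minimum and 1.20 Å at the transition state. C7-H5 goes from 1.27 Å in the transition state to 1.10 Å in the second minimum. In the second minimum O1-H6 reads 0.98 Å. O1-C7 moves from 1.22 Å in the first minimum to 1.32 Å at the transition state and to 1.41 Å in the second minimum. At the transition state Ir5-N6 reads 2.09 Å; it is 2.15 Å in the first minimum and 1.98 Å in the second minimum. In the first minimum Ir5-N4 is 2.13 Å, at the saddle point 2.09 Å, in the second minimum 2.02 Å. The angle Ir5-H5-C7 is 152° at the saddle. At the saddle point the hydride lies nearer to carbon than to the metal but still bridges both, and the proton is on the move. The saddle-point length of O1-H6 is left out, as the method fixes it less well.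

A: How did the forecast lengths fare?

B: The guess for C7-H5 in the transition structure, 1.55 Å, proved 0.28 Å too long. The guess of 1.72 Å for Ir5-H5 at the saddle point came out 0.14 Å too short.

A: And the energies?

B: OrbMol v2 was fitted to ωB97M-V/def2-TZVPD, and a small network trained at that level on like steps corrected its electronic energies.

A: Counted from where?

B: Gas-phase electronic energy is meant, measured from the starting minimum. The step has to clear a 24.6 kcal/mol barrier. One conformer and arrangement of the partners was followed, and a lower one may exist.

A: Which arrangement was that?

B: The aromatic ring on C7 faces the ring ligand of Ir5, and the opposite arrangement was not computed.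

A: How did the forecast barrier fare?

B: The forecast of 11.0 kcal/mol for the barrier lay 13.6 kcal/mol too low.

A: Where does the step end?

B: The step ends 9.9 kcal/mol above its start, which leaves a return barrier of 14.7 kcal/mol. The guess for the end minus the start, 2.0 kcal/mol, was 7.9 kcal/mol too low.

A: What is missing from those energies?

B: Zero-point energy is missing from the electronic energies, while a hydrogen moves in this step.

A: And the rest of the cycle?

B: Just this one step of the cycle was computed.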